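Let us put the step on the board and read it slowly: `CCOC(=O)C[N:1](C)C.[CH3:6][F:5]>>CCOC(=O)C[N+:1](C)(C)[CH3:6].[F-:5]`. On the left, N1 carries two methyl groups and a methylene, and that methylene sits between N1 and the carbonyl carbon of the ethyl ester group. C6 is a methyl carbon, with three hydrogens and F5 as its neighbours. On the right, N1 has four carbon neighbours and a formal positive charge, while F5 stands alone with a formal negative charge. The ester group is drawn the same on both sides. So two neutral molecules go in and two ions come out: N1-C6 forms and C6-F5 breaks.

As drawn, from left to right, this step is a Menshutkin reaction (an amine with an alkyl halide).

Now to the word on everyone's lips, the barrier. One saddle point can carry several numbers under that name, all of them correct, and we want to see what each one stands for. How high is this one? How far does the number move if we keep the structures and change the level? And what happens to it when we take the surrounding continuum away, or exchange it for another?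

We fix our terms before writing any energy down. Unless something else is named, an energy here is an electronic energy at ωB97M-V/def2-TZVP on geometries from B3LYP-D3(BJ)/ma-def2-SVP (with p functions on hydrogen) in a conductor-like polarizable continuum model of acetonitrile, and a barrier is counted from the separated molecules; the geometries were optimised in that medium too. The calculation finds a 21.9 kcal/mol barrier in electronic energy above the separated molecules at ωB97M-V/def2-TZVP//B3LYP-D3(BJ)/ma-def2-SVP (with p functions on hydrogen) in a conductor-like polarizable continuum model of acetonitrile for the saddle point of this step.

Let us hold the structures still and change the level alone. Keeping the structures of the saddle point and of the minima on both sides as B3LYP-D3(BJ)/ma-def2-SVP (with p functions on hydrogen) gave them, the barrier in electronic energy above the separated molecules in a conductor-like polarizable continuum model of acetonitrile is 16.0 kcal/mol at B3LYP-D3(BJ)/ma-def2-SVP (with p functions on hydrogen), 23.6 kcal/mol at M06-2X/def2-TZVP, 22.3 kcal/mol at ωB97X-D/def2-TZVP and 21.9 kcal/mol at ωB97M-V/def2-TZVP.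

The continuum is the last thing on our list, and for this we return to the level that made the geometries. We begin with one medium: going from the gas phase to a conductor-like polarizable continuum model of dichloromethane at B3LYP-D3(BJ)/ma-def2-SVP (with p functions on hydrogen), both on the geometries optimised in a conductor-like polarizable continuum model of acetonitrile, in electronic energy, lowers the barrier, counted from the separated molecules, by 11.8 kcal/mol. Then we take the medium of the geometry: going from the gas phase to a conductor-like polarizable continuum model of acetonitrile at B3LYP-D3(BJ)/ma-def2-SVP (with p functions on hydrogen), both on the geometries optimised in a conductor-like polarizable continuum model of acetonitrile, in electronic energy, lowers the barrier, counted from the separated molecules, by 13.1 kcal/mol. The third entry on the board reads the same way: going from the gas phase to a conductor-like polarizable continuum model of water at B3LYP-D3(BJ)/ma-def2-SVP (with p functions on hydrogen), both on the geometries optimised in a conductor-like polarizable continuum model of acetonitrile, in electronic energy, lowers the barrier, counted from the separated molecules, by 13.4 kcal/mol.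

Where does the step lead? The calculation assigns it a reaction energy in electronic energy between the minima at the two ends of the path at ωB97M-V/def2-TZVP//B3LYP-D3(BJ)/ma-def2-SVP (with p functions on hydrogen) in a conductor-like polarizable continuum model of acetonitrile that comes to 4.2 kcal/mol. It also assigns it a reaction energy in electronic energy between the minima at the two ends of the path at B3LYP-D3(BJ)/ma-def2-SVP (with p functions on hydrogen) in a conductor-like polarizable continuum model of acetonitrile that comes to -4.9 kcal/mol. The def2-TZVP basis has no diffuse functions, and so puts the fluoride ion too high in energy. B3LYP-D3(BJ)/ma-def2-SVP has them, and is the better guide here: it gives this step an electronic reaction energy of -4.9 kcal/mol between the two ends of the path, which is downhill, not uphill.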